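What path does the step `CC[c:1]1[n:9][n:2][cH:10][n:6][n:3]1.C[C:5]#[CH:8]>>CC[C@@:1]12[N:9]=[N:2][C@@H:10]([N:6]=[N:3]1)[CH:8]=[C:5]2C` follow, and how high is its barrier?

In the six-membered ring of the first partner, C1 carries an ethyl group and C10 carries a hydrogen. The two carbons stand opposite each other, with N9 and N2 on one side of the ring and N3 and N6 on the other. In the second partner, C5 of the triple bond carries a methyl group and C8 carries a hydrogen. Two bonds form, C1-C5 and C10-C8, and the C5-C8 unit then bridges C1 and C10. C5-C8 is drawn triple in the alkyne and double in the bicyclic structure, where N9-N2 and N3-N6 are both drawn as double bonds.

As drawn, from left to right, this step is a Diels-Alder reaction of an azine with an alkyne.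

From these structures one would expect C10-C8 to change before C1-C5. The forecaster reasoned that the substituted carbons C1 and C5 would meet with more difficulty than C10 and C8. It also thought that the methyl group would make C8 the more nucleophilic end of the alkyne. The forecaster argued that the ethyl group should donate weakly into the ring and leave C10 the more electrophilic ring carbon. The forecaster expected no intermediate and a path in one stage, since only alkyl groups would tell the two ends apart. An unactivated ring and a simple alkyne should make a sluggish pair, and the forecaster guessed the barrier from that. The forecaster pictured both bonds partly formed at the transition state, and it expected a central position.

The setting, unless another is named: electronic energy, B3LYP-D3(BJ)/def2-SVP, the gas phase, with a barrier measured from the complex of the two partners. By bond order is meant the Wiberg bond order in the IAO basis, by charge the IAO charge.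

The bonds to watch are C1-C5 and C10-C8: the point at 4% of the stretch of the path in which the bonds change has an electronic energy at B3LYP-D3(BJ)/def2-SVP in the gas phase of 11.6 kcal/mol above the complex of the two partners, with 2.72 Å for C1-C5 (bond order 0.05), 2.51 Å for C10-C8 (0.07).

Where does the transition state lie? The transition state is reached at 40% of the stretch of the path in which the bonds change. The blind forecast that the transition state would be central does not hold: judged by how far the bond changes have come at the transition state, 31% on average (under 40% early, over 60% late), the transition state is early; the per cent of the stretch says where it lies on the way, which is another measure.

How high is the climb to that point? With the energy taken again on the same geometries, the climb comes out as a 24.0 kcal/mol barrier above the complex of the two partners, in electronic energy at ωB97M-V/def2-TZVP//B3LYP-D3(BJ)/def2-SVP in the gas phase. On the path itself the climb is a 21.5 kcal/mol barrier above the complex of the two partners, in electronic energy at B3LYP-D3(BJ)/def2-SVP in the gas phase. The blind forecast of 22.0 kcal/mol for the barrier in electronic energy above the complex of the two partners at B3LYP-D3(BJ)/def2-SVP in the gas phase turned out 0.5 kcal/mol too high, which counts as a hit.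

Bond by bond, C10-C8 has made half of its change by 48% of the stretch of the path in which the bonds change, and C1-C5 has made half of its change by 59% of that stretch. As for the sequence, the blind forecast that C10-C8 would change before C1-C5 along the path has the numbers leaning its way: they put C10-C8 ahead, though not by enough on every measure for a firm call. The forecast that the path would run in one stage holds: along the path the bonds change in one stage.

C1-C5 and C10-C8 are again the bonds to read: the point at 99% of the stretch of the path in which the bonds change has an electronic energy at B3LYP-D3(BJ)/def2-SVP in the gas phase of 26.6 kcal/mol below the complex of the two partners, with 1.63 Å for C1-C5 (bond order 0.93), 1.52 Å for C10-C8 (1.00).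

From the point at 99% of that stretch the energy has 5.9 kcal/mol yet to fall to the minimum at the product end of the path. For the step, the calculation gives a -32.5 kcal/mol reaction energy between the minima at the two ends of the path, in electronic energy at B3LYP-D3(BJ)/def2-SVP in the gas phase.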